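Question: how high is the barrier for the addition of `C=CC[N+](=C)[O-]` to `O=C1C=CCO1`, and what does the answer depend on?

Read the structures as drawn. In `C=CC[N+:9](=[CH2:7])[O-:8]` the carbon C7 carries only hydrogens and is doubly bonded to N9, which bears an allyl group and the oxide O8. In `O=C1OC[CH:1]=[CH:6]1` the ring double bond joins C1 and C6. C6 stands next to the lactone carbonyl, and C1 stands next to the ring methylene group. C7-C6 forms and O8-C1 forms, so a new five-membered ring closes onto the lactone in `C=CC[N:9]1[CH2:7][C@H:6]2C(=O)OC[C@H:1]2[O:8]1`. C7-N9 drops to a single bond and C6-C1 drops to a single bond. At the transition state the reacting atoms form a ring of five atoms, and its shape is exo.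

The forecaster reasoned that an unsubstituted C7 should make the first partner reactive. It reasoned that the carbonyl next to C6 should help the addition, while the placement of the alkene within a ring should cost something. A barrier of middling height was therefore expected. For the reaction energy, the forecaster argued that the trade of two pi bonds for two sigma bonds should release much energy, and that the lost conjugation of the lactone should take back only a small part.

Now the energies: what follows is electronic energy at ωB97M-V/def2-TZVP on geometries from B3LYP-D3(BJ)/def2-SVP in the gas phase wherever nothing else is named, with each barrier counted from the separated molecules. The calculation finds a 6.4 kcal/mol barrier in electronic energy above the separated molecules at ωB97M-V/def2-TZVP//B3LYP-D3(BJ)/def2-SVP in the gas phase. On this height, the blind forecast of 14.0 kcal/mol for the barrier in electronic energy above the separated molecules at ωB97M-V/def2-TZVP//B3LYP-D3(BJ)/def2-SVP in the gas phase was 7.6 kcal/mol too high. The product side comes out with a reaction energy of -35.0 kcal/mol in electronic energy between the separate, relaxed molecules of the two sides at ωB97M-V/def2-TZVP//B3LYP-D3(BJ)/def2-SVP in the gas phase. The blind forecast of -38.0 kcal/mol for the reaction energy in electronic energy between the separate, relaxed molecules of the two sides at ωB97M-V/def2-TZVP//B3LYP-D3(BJ)/def2-SVP in the gas phase was 3.0 kcal/mol too low.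

The same saddle point can be quoted in other kinds of energy. As a first correction, going from electronic energy to electronic energy with zero-point energy at B3LYP-D3(BJ)/def2-SVP in the gas phase raises the barrier, counted from the separated molecules, by 1.6 kcal/mol. This leaves an 8.0 kcal/mol barrier in electronic energy with zero-point energy above the separated molecules at ωB97M-V/def2-TZVP//B3LYP-D3(BJ)/def2-SVP in the gas phase. The enthalpy of activation is the difference in enthalpy between the transition state and the reactants, that is, the electronic energy with zero-point and thermal terms included. Here it appears as a 7.4 kcal/mol barrier in enthalpy above the separated molecules at ωB97M-V/def2-TZVP//B3LYP-D3(BJ)/def2-SVP in the gas phase. Next comes a 20.9 kcal/mol barrier in free energy (harmonic, 1 atm) above the separated molecules at ωB97M-V/def2-TZVP//B3LYP-D3(BJ)/def2-SVP in the gas phase. With the other treatment of the low modes the result is a 21.4 kcal/mol barrier in free energy (low modes after Grimme, 1 atm) above the separated molecules at ωB97M-V/def2-TZVP//B3LYP-D3(BJ)/def2-SVP in the gas phase. Changing the standard state as well yields a 19.5 kcal/mol barrier in free energy (low modes after Grimme, 1 M) above the separated molecules at ωB97M-V/def2-TZVP//B3LYP-D3(BJ)/def2-SVP in the gas phase.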